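In `C1CC1[NH2+:4][BH3-:6].C/[CH:9]=[N:8]/C>>C1CC1[NH:4][BH2:6].C[CH2:9][NH:8]C`, the bonds H4-N8 and H6-C9 have to be made, and H4-N4 and B6-H6 have to be broken. The step drawn here, read from left to right, is a transfer of two hydrogens from an amine borane to an imine. The amine borane `[BH3-:6][NH2+:4]C1CC1` has a nitrogen, N4, that bears a cyclopropyl group, two hydrogens, one of them H4, and the boron B6. N4 carries a formal positive charge and B6 a formal negative one. B6 holds three hydrogens, among them H6. The imine `C/[CH:9]=[N:8]/C` has a methyl group and one hydrogen on C9 and a methyl group on N8. H4 passes from N4 to N8, and H6 passes from B6 to C9. C9-N8 drops to a single bond. In `[BH2:6][NH:4]C1CC1`, N4 has one hydrogen and B6 two, and neither atom bears a formal charge. The other product, `C[CH2:9][NH:8]C`, has the former H4 on N8, and C9 bears the former H6, a second hydrogen and a methyl group. Barriers are heights above the separated molecules; nothing was optimised in a solvent model: the gas-phase geometries are kept, and the energy in such a model is computed on them as they are; one level serves throughout, B3LYP-D3(BJ)/def2-SVP, and the energies are electronic. This step's barrier is 7.4 kcal/mol in the gas phase and 13.6 kcal/mol in a conductor-like polarizable continuum model of acetonitrile: a change of +6.2 kcal/mol. Across the 117 steps counted in this class, the median shift of the barrier is +9.4 kcal/mol; eight of ten lie between +6.9 kcal/mol and +11.1 kcal/mol; this step, itself counted, lies below that span. Turning to a further step of this class, to get the barrier in the conductor-like model of acetonitrile, add 9.4 kcal/mol to the one in the gas phase, plus or minus 2.5 kcal/mol, the span's greatest distance from the median; such a margin leaves the continuum model's own error aside. Taking this step as the case, 7.4 kcal/mol plus 9.4 kcal/mol is 16.8 kcal/mol, beside 13.6 kcal/mol computed in the conductor-like model of acetonitrile, a distance of 3.2 kcal/mol, outside the margin; the barrier in the gas phase, left as it is, lies 6.2 kcal/mol from the value computed in the conductor-like model of acetonitrile. On the same geometries the more reliable ωB97M-V/def2-TZVP gives this step a gas-phase barrier of 14.9 kcal/mol.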